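How high is the barrier of this step, if one and the same saddle point can be quoted as several numbers?

Start with the bonds that have to go in `COC(OC)c1c[c:1]2c(cc1F)[c:7]([C:8](=[O:5])[O-:6])[n:2][o:9]2>>COC(OC)c1c[c:1]([O-:9])c([C:7]#[N:2])cc1F.[C:8](=[O:5])=[O:6]`: C8-C7 breaks, and N2-O9 breaks. On the left, C7 carries the carboxylate group, whose O6 bears the negative charge, and N2 and O9 are neighbours in the ring. On the right, C7 and N2 belong to a cyano group, O9 stays on C1 and bears the negative charge, and C8 has gone off with O5 and O6 as a separate molecule.

The step drawn here, read from left to right, is a Kemp decarboxylation, in which a 1,2-benzisoxazole-3-carboxylate loses carbon dioxide as the N-O bond breaks, drawn as one step.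

So how high is the saddle point, and what does each way of counting make of it? What follows is electronic energy at ωB97M-V/def2-TZVP on geometries from B3LYP-D3(BJ)/ma-def2-SVP (with p functions on hydrogen) in a conductor-like polarizable continuum model of acetonitrile, with each barrier counted from the reactant at its lowest located minimum, wherever nothing else is named; the geometries were optimised in that medium too.

On that footing the step has a barrier of 29.3 kcal/mol at ωB97M-V/def2-TZVP//B3LYP-D3(BJ)/ma-def2-SVP (with p functions on hydrogen) in a conductor-like polarizable continuum model of acetonitrile, in electronic energy, above the reactant at its lowest located minimum. Zero-point energy comes next, and the step then shows a barrier of 26.5 kcal/mol at ωB97M-V/def2-TZVP//B3LYP-D3(BJ)/ma-def2-SVP (with p functions on hydrogen) in a conductor-like polarizable continuum model of acetonitrile, in electronic energy with zero-point energy, above the reactant at its lowest located minimum.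

The enthalpy of activation is the enthalpy difference between the transition state and the reactant, with the vibrational and thermal energy of each included. The calculation finds a barrier of 27.0 kcal/mol at ωB97M-V/def2-TZVP//B3LYP-D3(BJ)/ma-def2-SVP (with p functions on hydrogen) in a conductor-like polarizable continuum model of acetonitrile, in enthalpy, above the reactant at its lowest located minimum.

Free energy is the next kind, and here the step has a barrier of 25.8 kcal/mol at ωB97M-V/def2-TZVP//B3LYP-D3(BJ)/ma-def2-SVP (with p functions on hydrogen) in a conductor-like polarizable continuum model of acetonitrile, in free energy (harmonic, 1 atm), above the reactant at its lowest located minimum. The treatment of the low modes comes after that, with a barrier of 26.0 kcal/mol at ωB97M-V/def2-TZVP//B3LYP-D3(BJ)/ma-def2-SVP (with p functions on hydrogen) in a conductor-like polarizable continuum model of acetonitrile, in free energy (low modes after Grimme, 1 atm), above the reactant at its lowest located minimum.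

The standard state is the last setting to change. The harmonic treatment then gives a barrier of 25.8 kcal/mol at ωB97M-V/def2-TZVP//B3LYP-D3(BJ)/ma-def2-SVP (with p functions on hydrogen) in a conductor-like polarizable continuum model of acetonitrile, in free energy (harmonic, 1 M), above the reactant at its lowest located minimum. With the low modes treated as before, the step has a barrier of 26.0 kcal/mol at ωB97M-V/def2-TZVP//B3LYP-D3(BJ)/ma-def2-SVP (with p functions on hydrogen) in a conductor-like polarizable continuum model of acetonitrile, in free energy (low modes after Grimme, 1 M), above the reactant at its lowest located minimum.

From where is all this counted? The step starts from one molecule, so no pair of partners enters the count. The minimum at the reactant end of the path is a starting point of its own, and from there the step has a barrier of 29.3 kcal/mol at ωB97M-V/def2-TZVP//B3LYP-D3(BJ)/ma-def2-SVP (with p functions on hydrogen) in a conductor-like polarizable continuum model of acetonitrile, in electronic energy, above the minimum at the reactant end of the path.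

Where does the step lead?

The step shows a -22.4 kcal/mol reaction energy at B3LYP-D3(BJ)/ma-def2-SVP (with p functions on hydrogen) in a conductor-like polarizable continuum model of acetonitrile, in electronic energy, between the minima at the two ends of the path.

The step has a -23.3 kcal/mol reaction energy at ωB97M-V/def2-TZVP//B3LYP-D3(BJ)/ma-def2-SVP (with p functions on hydrogen) in a conductor-like polarizable continuum model of acetonitrile, in electronic energy, between the minima at the two ends of the path.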